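Which groups sit on or next to the reacting atoms of `CO/[CH:5]=[CH:2]/[CH:8]=[CH2:4].C[C:1](C1CC1)=[S:6]>>CO[C@H:5]1[CH:2]=[CH:8][CH2:4][S:6][C@@:1]1(C)C1CC1`? The left side holds two molecules. `[CH2:4]=[CH:8]/[CH:2]=[CH:5]/OC` is an open chain of four carbons, C5, C2, C8 and C4, with double bonds at C5-C2 and C8-C4. A methoxy group sits on C5, trans to the rest of the chain across C5-C2 as drawn, and C4 is a methylene end. `C[C:1](=[S:6])C1CC1` has its carbon-sulfur double bond at C1-S6, and C1 carries a methyl group and a cyclopropyl group.

As drawn, from left to right, this step is a hetero-Diels-Alder reaction of a diene with a thiocarbonyl compound.

What stands on the right side? One molecule, `CO[C@H]1C=CCS[C@@]1(C)C1CC1`, with a new ring of six atoms: five carbons and one sulfur.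

Which bonds are new? Two bonds form. C5-C1 joins the methoxy-bearing end of the diene to the thiocarbonyl carbon, and C4-S6 joins the methylene end to the sulfur.

What becomes of the three double bonds of the left side? C5-C2 drops to a single bond, C8-C4 drops to a single bond, and C1-S6 drops to a single bond. C2-C8 rises to a double bond.

Does the drawing fix a configuration at the new ring? Yes: the product carries stereo marks at C5 and at C1, and neither atom has one in the reactants.

Everything here is at B3LYP-D3(BJ)/def2-SVP in the gas phase, the geometries and harmonic frequencies too; each reaction energy is the difference between the separate, relaxed molecules of the two sides: what the product side has, less what the reactant side has; the class is one in which two molecules become one. The electronic reaction energy of this step, -25.6 kcal/mol, becomes -22.0 kcal/mol with zero-point energy: the correction amounts to +3.6 kcal/mol. Every vibration keeps some energy even at absolute zero, its zero-point energy, and the correction is the change of that energy; where two molecules join, part of their translation and rotation turns into new vibrations, which add to the product side's zero-point energy. Class aside, over 30,156 computed steps in which two molecules become one, none larger than 28 non-hydrogen atoms, the median correction is +4.5 kcal/mol, four in five from +3.4 kcal/mol to +5.6 kcal/mol; for a step whose class is not counted, that gives the rule by the count of molecules: electronic reaction energy plus 4.5 kcal/mol, margin 1.1 kcal/mol. That margin comes from the classes counted, most of them cycloadditions, and holds less often outside them. Within the class, over 160 counted steps, the correction has its median at +3.9 kcal/mol; +3.1 kcal/mol to +4.7 kcal/mol holds four of five; this step's own correction lies inside that range. For a further step of the class: add 3.9 kcal/mol to its electronic reaction energy to obtain the one with zero-point energy; margin 0.8 kcal/mol, that range's farthest reach from its median, which covers at least four in five of the counted steps; the margins told here describe the correction's spread, not the reaction energy's accuracy. Worked on this step, the rule by the count of molecules gives -21.1 kcal/mol; the calculation has -22.0 kcal/mol; the two lie 0.9 kcal/mol apart, inside the count's margin of 1.1 kcal/mol. The class's rule on this step: -25.6 kcal/mol plus 3.9 kcal/mol gives -21.7 kcal/mol, which lies 0.3 kcal/mol from the computed -22.0 kcal/mol, inside the class's margin of 0.8 kcal/mol; here the class's rule comes nearer.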